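The bonds that have to be made and broken can be read by their labels straight off the drawing: `COC(=O)Oc1cccc([C:3]#[N+:1][S-:5])c1.Br[C:9]#[CH:4]>>COC(=O)Oc1cccc(-[c:3]2[n:1][s:5][cH:4][c:9]2Br)c1`. The step drawn here, read from left to right, is a 1,3-dipolar cycloaddition of a nitrile sulfide to an alkyne. Two bonds have to be made, C3-C9 and S5-C4, and none is drawn as broken. The nitrile sulfide `COC(=O)Oc1cccc([C:3]#[N+:1][S-:5])c1` has C3 triple-bonded to N1; N1 carries the formal positive charge, and S5, bonded to N1, carries the formal negative charge. C3 also carries a benzene ring, and that ring has a methyl carbonate group on the carbon meta to C3. The carbonate group is joined to the benzene ring through one of its oxygens, and its other single-bonded oxygen carries a methyl group. The alkyne `[CH:4]#[C:9]Br` has C9 and C4 joined by a triple bond; C9 carries the bromine and C4 the hydrogen. C3-C9 joins the carbon with the benzene ring to the carbon with the bromine, and S5-C4 joins the sulfur to the carbon with the hydrogen. In the product, `COC(=O)Oc1cccc(-[c:3]2[n:1][s:5][cH:4][c:9]2Br)c1`, a five-membered ring runs through C3, N1, S5, C4, C9 and back to C3. C3-N1 and C9-C4, triple bonds in the starting molecules, are ring bonds in that product. The formal charges on N1 and S5 are absent from the product as drawn. One level serves throughout, B3LYP-D3(BJ)/def2-SVP, and the energies are electronic; as its zero a barrier has the separated molecules; no structure was relaxed in a solvent model: each such model acts on the gas-phase geometries as they are. For this step a barrier of 7.5 kcal/mol in the gas phase stands beside one of 8.6 kcal/mol in a conductor-like polarizable continuum model of toluene, and the shift is +1.1 kcal/mol. Looking at all 413 counted steps of this class, the same change of medium shifts the barrier by +1.3 kcal/mol in the median, and by +1.0 kcal/mol to +2.0 kcal/mol in eight of ten; this step belongs to those counted and lies within that span. Turning to a further step of this class, the barrier in the conductor-like model of toluene is estimated as the one in the gas phase plus 1.3 kcal/mol, in most cases within 0.7 kcal/mol (so far does the span reach from its median); the margin tells how well the one medium's barrier can stand in for the other's, nothing on the continuum model's accuracy; with 0.7 kcal/mol of margin on 1.3 kcal/mol, eight cases of ten share the sign of the shift, while its size runs from +1.0 kcal/mol to +2.0 kcal/mol. Carried out on this step, the rule gives 7.5 kcal/mol plus 1.3 kcal/mol, that is 8.8 kcal/mol, and the calculation in the conductor-like model of toluene has 8.6 kcal/mol, and that leaves 0.2 kcal/mol, inside the margin; the barrier in the gas phase, left as it is, lies 1.1 kcal/mol from the value computed in the conductor-like model of toluene.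

How often such an estimate holds was counted on some computed cases of the class; for further cases it may hold less often.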